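Notes for later, so I can rebuild this step from the drawing alone: `FC(F)(F)[C:5]([CH:6]=[CH2:4])=[CH2:1].O=C1C=CC(=O)[CH:9]=[C:3]1Cl>>O=C1C=CC(=O)[C@H:9]2[CH2:1][C:5](C(F)(F)F)=[CH:6][CH2:4][C@@:3]12Cl`.

The forecaster thought of the chlorinated ring with its two carbonyls as a strong dienophile with double activation. It reasoned that the chlorine on C3 would add further activation by induction.

As drawn, from left to right, this step is a Diels-Alder reaction.

Partner A is `[CH2:4]=[CH:6][C:5](=[CH2:1])C(F)(F)F`, which bears C1, C4, C5 and C6, and partner B is `O=C1C=CC(=O)[C:3](Cl)=[CH:9]1`, which bears C3 and C9.

Reading the drawing comes next. Partner A is an open chain of four carbons in the sequence C1, C5, C6, C4. C1 and C4 are its two methylene ends, and the trifluoromethyl group stands on C5. In partner B, C3 bears the chlorine and C9 bears a hydrogen, and each of these two carbons is bonded to a carbonyl carbon. The ring's other double bond stays as drawn in the product. C4-C3 and C1-C9 form, and the new ring holds six atoms: C1, C5, C6, C4, C3 and C9. C5-C1 and C4-C6 drop to single bonds, C6-C5 rises to a double bond, and C3-C9 drops to a single bond.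

Back to the forecaster, who looked at the trifluoromethyl group next. The forecaster reasoned that this group would pull electron density out of the diene. That should make partner A a poorer donor and should raise the barrier. The forecaster concluded that the activated ring and the deactivating group would offset each other in part, and that a barrier estimate could be drawn from that balance.

The geometry came from partner B. The forecaster argued that the chlorine would shield C3 and polarize the double bond. It reasoned that this would make C9 the more electrophilic end. Bonding at C9 should leave the developing partial charge on C3, where the chlorine and the neighbouring carbonyl could stabilize it. So C1-C9 should be the shorter of the two forming bonds at the saddle point, and C4-C3 should be clearly longer. With so activated a dienophile and a strongly exothermic ring closure, the saddle point should come early, with both bonds still long.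

Now the calculation. The path runs in one stage, through a saddle point with a single imaginary frequency of 434i cm-1.

Energies are given in electronic energy at ωB97M-V/def2-TZVP//B3LYP-D3(BJ)/def2-SVP in the gas phase, unless something else is named, and a barrier is counted from the separated molecules. The transition state computed for this step is the exo one. Over the whole step the calculation gives a -48.2 kcal/mol reaction energy in electronic energy between the separate, relaxed molecules of the two sides at ωB97M-V/def2-TZVP//B3LYP-D3(BJ)/def2-SVP in the gas phase. The climb to the saddle point comes out as a 16.9 kcal/mol barrier in electronic energy above the separated molecules at ωB97M-V/def2-TZVP//B3LYP-D3(BJ)/def2-SVP in the gas phase. The blind forecast of 14.0 kcal/mol for the barrier in electronic energy above the separated molecules at ωB97M-V/def2-TZVP//B3LYP-D3(BJ)/def2-SVP in the gas phase was 2.9 kcal/mol too low.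

On to the geometry of that saddle point, which has C1-C9 measuring 2.13 Å at the transition state. The forecast of 2.15 Å for C1-C9 was 0.02 Å too long, which counts as a hit. The optimised structure also has C4-C3 measuring 2.39 Å. The forecast of 2.65 Å for C4-C3 was 0.26 Å too long. For scale, the product has C1-C9 measuring 1.55 Å at the product end of the path and C4-C3 measuring 1.52 Å.

For the frontier orbitals, the calculation places the HOMO of partner A at -7.2 eV at B3LYP-D3(BJ)/def2-SVP and the LUMO of partner B at -3.9 eV at B3LYP-D3(BJ)/def2-SVP. The gap from the HOMO of partner B to the LUMO of partner A at B3LYP-D3(BJ)/def2-SVP, 6.2 eV, is larger than the gap from the HOMO of partner A to the LUMO of partner B at B3LYP-D3(BJ)/def2-SVP, 3.3 eV.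

Next come charges and bond orders: the charges are IAO charges and the bond orders are of Wiberg's kind, in the IAO basis, at B3LYP-D3(BJ)/def2-SVP. On the charge side, partner A has given up 0.13 e of charge at the transition state, and partner B has taken up 0.13 e of charge at the transition state.

The forming bonds appear as C1-C9 with a bond order of 0.41 at the transition state and C4-C3 with a bond order of 0.28. Along the chain of partner A the computed values are C6-C5 with a bond order of 1.35, C4-C6 with a bond order of 1.52 and C5-C1 with a bond order of 1.42. In the ring of partner B there is C3-C9 with a bond order of 1.38.

How far have the forming bonds come? C1-C9 stands at 43% of its change in bond order, and C4-C3 stands at 28% of its change in bond order. The two forming bonds have made 35% of their change in bond order on average, and the structure has a synchronicity of 0.80 at the transition state. The blind forecast that the transition state would be early holds: the saddle point is early.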